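What exactly joins to what when these two molecules react, and what is attached at each joining atom?

Start from the drawing, where a methyl group, an ethyl group and a methyl ester group are bonded to the reacting carbons: `C[C:2]#[N+:3][O-:8].CC[C:7]#[C:5]C(=O)OC>>CC[c:7]1[o:8][n:3][c:2](C)[c:5]1C(=O)OC`. As drawn, from left to right, this step is a 1,3-dipolar cycloaddition of a nitrile oxide to an alkyne.

Take the left side one molecule at a time. The nitrile oxide is acetonitrile oxide, a chain of C2, N3 and O8, with the methyl group on C2, a triple bond C2-N3, a formal positive charge on N3 and a formal negative charge on O8. The alkyne has its triple bond at C5-C7: C7 carries the ethyl group, and C5 carries the methyl ester group through that group's carbonyl carbon.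

The right side is one neutral molecule, an isoxazole, with a ring of five atoms running C2, C5, C7, O8, N3 and back to C2. Two bonds are new there. C2-C5 forms between the methyl-bearing carbon of the nitrile oxide and the ester-bearing carbon of the alkyne, and O8-C7 forms between the oxygen and the ethyl-bearing carbon. No pair of atoms comes apart. C2-N3 and C5-C7, triple bonds on the left, are ring bonds on the right. The product carries neither of the formal charges of N3 and O8.

Only the level of the energy changes: the geometries are those of B3LYP-D3(BJ)/def2-SVP; all energies are electronic energies in the gas phase; reaction energies are differences between the separate, relaxed molecules of the two sides. For this step the calculation gives a reaction energy of -86.2 kcal/mol at M06-2X/def2-TZVP and of -91.4 kcal/mol at ωB97M-V/def2-TZVP: the reaction energy shifts by -5.2 kcal/mol. In this class, with 231 steps counted, the shift has a median of -4.8 kcal/mol, eight of ten from -5.4 kcal/mol to -3.9 kcal/mol; among those counted, this step lies inside that span. For a further step of this class, take 4.8 kcal/mol off the value at M06-2X/def2-TZVP, and the result estimates its reaction energy at ωB97M-V/def2-TZVP, with a margin of 0.9 kcal/mol, that span's farthest reach from its median; what the margin covers is the shift's spread among the counted steps, not the error of either level. Worked on this step, -86.2 kcal/mol less 4.8 kcal/mol makes -91.0 kcal/mol, where ωB97M-V/def2-TZVP gives -91.4 kcal/mol; the difference, 0.4 kcal/mol, is inside the margin.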